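Look at what sits on and next to the reacting atoms in `C/[N:5]=[CH:2]\[C@@:8](C)(O)[NH2:6]>>C[N:5]1[C@H:2]([NH2:6])[C@:8]1(C)O`. N5 carries a methyl group and a double bond to C2, C2 carries one hydrogen, and C8, the carbon next to C2, carries a methyl group, a hydroxyl group and the amino group of N6. Steps of two public data sets, computed anew, with the same pattern of forming, breaking and order-changing bonds between the same elements make up its class.

So what are you looking at on the left? You have a neutral molecule with no ring anywhere, and C8 is a stereocentre with four different groups around it. Which atoms take part? There are four of them: N5, C2, C8 and N6. The two methyl groups, the hydroxyl group, the hydrogen on C2 and the two hydrogens on N6 all stay on the atoms that carry them in the drawing.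

Which bonds change? Two bonds form: N6-C2 is a new bond, and C8-N5 is a new bond. One bond breaks: C8-N6 is lost. And C2-N5 drops to a single bond. Where does the amino group start and where does it end? It starts on C8 and ends on C2. What takes its place on C8? N5 does, the atom that already stands bonded to C2. Count the atoms on both sides and you find the same ones, so the two structures are isomers.

What is new on the right? The product has a three-membered ring of N5, C2 and C8. C2 now bears the amino group and its hydrogen and has become a stereocentre, C8 bears its methyl and hydroxyl groups, and N5 bears its methyl group.

Gas phase, electronic energies, barriers from the minimum at the reactant end of the path; the geometries come from B3LYP-D3(BJ)/def2-SVP. 69.1 kcal/mol at M06-2X/def2-TZVP, 67.5 kcal/mol at ωB97M-V/def2-TZVP: this step's barrier moves by -1.6 kcal/mol between the two. Among the 101 steps of its class computed alike the median move is -0.8 kcal/mol; between -1.9 kcal/mol and +0.4 kcal/mol lie eight of ten: this step lies inside that span. What to allow for on a next step of this class computed alike: 1.2 kcal/mol around the barrier at M06-2X/def2-TZVP with the class's median added, as in eight of ten or more of these steps. This step's own sum, 68.3 kcal/mol, misses its barrier at ωB97M-V/def2-TZVP by 0.8 kcal/mol: within the allowance; taken as it is, the barrier at M06-2X/def2-TZVP misses that at ωB97M-V/def2-TZVP by 1.6 kcal/mol; this step is itself among the 101 steps counted.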